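I begin with the drawing: `C/[CH:4]=[CH:2]/[CH:5]=[CH2:1].Fc1ccc(C[CH:8]=[O:3])cc1>>C[C@H:4]1[CH:2]=[CH:5][CH2:1][C@H:8](Cc2ccc(F)cc2)[O:3]1`. C4 carries a methyl group and stands at one end of the carbon chain C4, C2, C5, C1. C1 stands at the other end, a methylene end with two hydrogens. C8 is the aldehyde carbon. It bears one hydrogen and a methylene link to a benzene ring, and that ring has a fluorine para to the link. O3 is the aldehyde oxygen, double-bonded to C8.

Now I compare the two sides. In the product C1 is bonded to C8 and C4 is bonded to O3, so a ring closes through C1, C5, C2, C4, O3 and C8. That ring has six atoms. Two new bonds appear: C1-C8 forms, and C4-O3 forms. C5-C2 rises to a double bond. C1-C5 drops to a single bond. C2-C4 drops to a single bond. C8-O3 drops to a single bond.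

The step drawn here, read from left to right, is a hetero-Diels-Alder reaction of a diene with a heterodienophile.

The transition state in the calculation has its reacting atoms in a ring of six, and its shape is exo. I have one saddle point, so I ask what its barrier is. How high is it? From which starting point do I count? What happens to the number when I change the method on the same geometries? What does a surrounding medium do to it?

I fix the convention now: unless something else is named, an energy here is an electronic energy at ωB97M-V/def2-TZVP on geometries from B3LYP-D3(BJ)/def2-SVP in the gas phase and a barrier is counted from the separated molecules. For this saddle point the calculation gives a barrier that comes to 21.4 kcal/mol above the separated molecules, in electronic energy at ωB97M-V/def2-TZVP//B3LYP-D3(BJ)/def2-SVP in the gas phase.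

That count starts from two molecules apart. The two partners also form a complex, and that minimum is a second starting point. From there I get a barrier that comes to 23.4 kcal/mol above the complex of the two partners, in electronic energy at ωB97M-V/def2-TZVP//B3LYP-D3(BJ)/def2-SVP in the gas phase.

I want the distance between the two starting points at the level of the geometries. Counted from the complex of the two partners the barrier in electronic energy at B3LYP-D3(BJ)/def2-SVP in the gas phase is 4.2 kcal/mol higher than counted from the separated molecules. One caution: in a basis of this size each partner borrows the other's basis functions once the two are close, which lowers the complex and the transition state by a few kcal/mol against the separated molecules (basis-set superposition).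

Next I keep the structures and change the method. On the geometries optimised at B3LYP-D3(BJ)/def2-SVP, the saddle point's and those of the minima on both sides, the barrier in electronic energy above the separated molecules in the gas phase comes to 15.5 kcal/mol at B3LYP-D3(BJ)/def2-SVP, 21.9 kcal/mol at M06-2X/def2-TZVP, 13.5 kcal/mol at PBE0-D3(BJ)/def2-SVP and 21.4 kcal/mol at ωB97M-V/def2-TZVP.

I take each of two methods against the one that made the geometries. From B3LYP-D3(BJ)/def2-SVP to M06-2X/def2-TZVP//B3LYP-D3(BJ)/def2-SVP the barrier, counted from the separated molecules, rises by 6.4 kcal/mol; both barriers are in electronic energy in the gas phase.

Then I turn to the other method on the same geometries. From B3LYP-D3(BJ)/def2-SVP to PBE0-D3(BJ)/def2-SVP//B3LYP-D3(BJ)/def2-SVP the barrier, counted from the separated molecules, falls by 2.0 kcal/mol; both barriers are in electronic energy in the gas phase.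

The last thing I vary is the medium, with two continuum models for each of two solvents. I take the first solvent and its first model. At B3LYP-D3(BJ)/def2-SVP, in electronic energy, a conductor-like polarizable continuum model of toluene in place of the gas phase raises the barrier, counted from the separated molecules, by 1.1 kcal/mol.

I stay with that solvent and switch the model. At B3LYP-D3(BJ)/def2-SVP, in electronic energy, the SMD (solvation model based on density) continuum model of toluene in place of the gas phase raises the barrier, counted from the separated molecules, by 1.8 kcal/mol.

I move to the second solvent and repeat the pair. At B3LYP-D3(BJ)/def2-SVP, in electronic energy, a conductor-like polarizable continuum model of acetonitrile in place of the gas phase raises the barrier, counted from the separated molecules, by 2.0 kcal/mol.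

Its other model comes next. At B3LYP-D3(BJ)/def2-SVP, in electronic energy, the SMD (solvation model based on density) continuum model of acetonitrile in place of the gas phase raises the barrier, counted from the separated molecules, by 2.4 kcal/mol.

Where does the step lead?

The step has a reaction energy of -26.4 kcal/mol between the minima at the two ends of the path, in electronic energy at ωB97M-V/def2-TZVP//B3LYP-D3(BJ)/def2-SVP in the gas phase.

The path shows a reaction energy of -23.7 kcal/mol between the minima at the two ends of the path, in electronic energy at B3LYP-D3(BJ)/def2-SVP in the gas phase.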